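In `C1CC1[C:1]#[N+:7][O-:2].C1CC1[C:9]#[CH:6]>>C1CC1[c:1]1[n:7][o:2][cH:6][c:9]1C1CC1`, a cyclopropyl group sits on C1, the carbon triply bonded to N7. N7 carries a formal positive charge and is bonded to O2, which carries a formal negative charge. In the other reactant, a second cyclopropyl group sits on the inner alkyne carbon C9, while the terminal carbon C6 bears a hydrogen. C1-C9 and O2-C6 are the two bonds that form, and they close a ring of five atoms. That ring carries the two cyclopropyl groups on the neighbouring carbons C1 and C9. Every atom of both reactants ends up in the one product.

The step drawn here, read from left to right, is a 1,3-dipolar cycloaddition of a nitrile oxide to an alkyne.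

The forecaster reasoned that the orientation drawn should be the harder of the two possible ones. A barrier somewhat above that of the parent pair without these groups would be expected because the two cyclopropyl groups would stand next to each other. The forecaster argued that mild electron release from the cyclopropyl groups should help the oxygen end and do little for the carbon end. Two triple bonds going over into an aromatic ring should release a great deal of energy, and the neighbouring groups should trim that gain slightly.

For the numbers that follow, unless something else is named, an energy here is an electronic energy at ωB97M-V/def2-TZVP on geometries from B3LYP-D3(BJ)/def2-SVP in the gas phase and a barrier is counted from the separated molecules. The calculation gives a barrier of 15.4 kcal/mol at ωB97M-V/def2-TZVP//B3LYP-D3(BJ)/def2-SVP in the gas phase, in electronic energy, above the separated molecules. On the height of this climb, the blind forecast of 14.5 kcal/mol for the barrier in electronic energy above the separated molecules at ωB97M-V/def2-TZVP//B3LYP-D3(BJ)/def2-SVP in the gas phase was 0.9 kcal/mol too low, which counts as a hit.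

The first correction brings in zero-point energy and leaves a barrier of 16.2 kcal/mol at ωB97M-V/def2-TZVP//B3LYP-D3(BJ)/def2-SVP in the gas phase, in electronic energy with zero-point energy, above the separated molecules. The enthalpy of activation is the difference in enthalpy between the saddle point and the separated molecules, the heat taken up at constant pressure in reaching that point. Its value here is a barrier of 15.8 kcal/mol at ωB97M-V/def2-TZVP//B3LYP-D3(BJ)/def2-SVP in the gas phase, in enthalpy, above the separated molecules. Free energy comes next, with a barrier of 28.3 kcal/mol at ωB97M-V/def2-TZVP//B3LYP-D3(BJ)/def2-SVP in the gas phase, in free energy (harmonic, 1 atm), above the separated molecules. At B3LYP-D3(BJ)/def2-SVP in the gas phase, free energy (harmonic, 1 atm) in place of electronic energy raises the barrier, counted from the separated molecules, by 12.9 kcal/mol. A separate treatment of the low modes leads to a barrier of 29.1 kcal/mol at ωB97M-V/def2-TZVP//B3LYP-D3(BJ)/def2-SVP in the gas phase, in free energy (low modes after Grimme, 1 atm), above the separated molecules. The change of standard state yields a barrier of 26.4 kcal/mol at ωB97M-V/def2-TZVP//B3LYP-D3(BJ)/def2-SVP in the gas phase, in free energy (harmonic, 1 M), above the separated molecules and a barrier of 27.2 kcal/mol at ωB97M-V/def2-TZVP//B3LYP-D3(BJ)/def2-SVP in the gas phase, in free energy (low modes after Grimme, 1 M), above the separated molecules.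

The level of theory is a separate choice, made here on unchanged geometries. With the saddle point and the minima on both sides kept as optimised at B3LYP-D3(BJ)/def2-SVP, the barrier in electronic energy above the separated molecules in the gas phase comes to 11.5 kcal/mol at B3LYP-D3(BJ)/def2-SVP, 14.1 kcal/mol at B3LYP-D3(BJ)/def2-TZVP, 15.1 kcal/mol at M06-2X/6-31G(d) and 15.4 kcal/mol at ωB97M-V/def2-TZVP. Set against B3LYP-D3(BJ)/def2-SVP, B3LYP-D3(BJ)/def2-TZVP//B3LYP-D3(BJ)/def2-SVP raises the barrier, counted from the separated molecules, by 2.6 kcal/mol; both barriers are in electronic energy in the gas phase. Likewise, set against B3LYP-D3(BJ)/def2-SVP, M06-2X/6-31G(d)//B3LYP-D3(BJ)/def2-SVP raises the barrier, counted from the separated molecules, by 3.6 kcal/mol; both barriers are in electronic energy in the gas phase.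

What remains is where the step leads. The step ends with a -77.3 kcal/mol reaction energy at ωB97M-V/def2-TZVP//B3LYP-D3(BJ)/def2-SVP in the gas phase, in electronic energy, between the minima at the two ends of the path. It also shows a -72.8 kcal/mol reaction energy at B3LYP-D3(BJ)/def2-SVP in the gas phase, in electronic energy, between the minima at the two ends of the path. It has a -82.8 kcal/mol reaction energy at ωB97M-V/def2-TZVP//B3LYP-D3(BJ)/def2-SVP in the gas phase, in electronic energy, between the separate, relaxed molecules of the two sides. The blind forecast of -63.0 kcal/mol for the reaction energy in electronic energy between the separate, relaxed molecules of the two sides at ωB97M-V/def2-TZVP//B3LYP-D3(BJ)/def2-SVP in the gas phase was 19.8 kcal/mol too high.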